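Which groups sit on the reacting atoms of `COC(=O)[N-:4][N+:1](C)=[CH2:8].C[CH:7]=[CH2:6]>>COC(=O)[N:4]1[N:1](C)[CH2:8][CH2:6][C@H:7]1C`? In the left-hand molecule, N4 bears a methoxycarbonyl group and a formal negative charge. Its neighbour N1 bears a methyl group and a formal positive charge, and it is double-bonded to C8, a methylene end. The partner is propene: C7 bears a methyl group and one hydrogen, and C6, at the other end of the double bond, is a methylene end.

As drawn, from left to right, this step is a 1,3-dipolar cycloaddition of an azomethine imine to an alkene.

Which bonds are new on the product side? Two bonds form: C8-C6 joins the two methylene ends, and N4-C7 joins the nitrogen with the methoxycarbonyl group to the alkene carbon with the methyl group.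

What becomes of the two double bonds? C8-N1 drops to a single bond, and C6-C7 drops to a single bond.

What molecule stands on the right? It is one neutral molecule with a saturated ring of five atoms, running N4, N1, C8, C6, C7, and the two formal charges are gone. C7 is now a stereocentre, bonded to N4, C6, a methyl group and one hydrogen.

One set of geometries, optimised at B3LYP-D3(BJ)/def2-SVP, serves both levels; the energies are electronic, in the gas phase; a reaction energy is the difference between the separate, relaxed molecules of the two sides. From B3LYP/def2-SVP to B3LYP-D3(BJ)/def2-SVP this step's reaction energy goes from -43.6 kcal/mol to -50.9 kcal/mol: a shift of -7.3 kcal/mol. Within the class, over 238 counted steps, the same change of level shifts the reaction energy by -8.8 kcal/mol in the median, by -10.7 kcal/mol to -7.3 kcal/mol in eight of ten; this step is among those counted and lies at the upper end of that span. With a further step of this class in hand, the reaction energy at B3LYP-D3(BJ)/def2-SVP is estimated as the one at B3LYP/def2-SVP less 8.8 kcal/mol, give or take 1.9 kcal/mol, as far as that span reaches from the median; the margin is on the shift between the two levels alone, not on how accurate either level is. On this step: -43.6 kcal/mol less 8.8 kcal/mol gives -52.4 kcal/mol, against -50.9 kcal/mol at B3LYP-D3(BJ)/def2-SVP, 1.5 kcal/mol away, inside the margin.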